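What does this reaction do to the ring, and how high is its barrier?

Let us start from the drawing and take it slowly: `C[C:9]1=[CH:4][C:7](=O)[C@:8]1(C)F>>C/[C:9]([CH:4]=[C:7]=O)=[C:8](\C)F`.

Look at the groups. C8 carries a methyl group and a fluorine atom, and it is the stereocentre of the reactant. C9 carries a methyl group. C4 carries a single hydrogen. C7 carries the carbonyl oxygen. The neighbours of C8 are therefore the carbonyl carbon on one side and the methyl-bearing alkene carbon on the other.

The reactant has a four-membered ring, made of carbon atoms alone. Walk around it atom by atom. C9 is joined to C4 by a double bond. C4 is joined to C7 by a single bond, C7 to C8 by a single bond, and C8 to C9 by a single bond. This makes the reactant a cyclobutenone: a ring ketone with one carbon-carbon double bond inside the ring. C8 is the ring carbon with four single bonds.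

Now turn to the right-hand side. The product has no ring. Its chain runs from C8 through C9 and C4 to C7, and it ends in the oxygen. C7 and C8 are no longer joined, so C7-C8 breaks. That is the one bond that breaks, and no bond forms between atoms that were apart.

Three other bonds change their order, and each can be read by setting the two drawings side by side. C7-C4 rises to a double bond, so C7 bears two double bonds, one to C4 and one to oxygen: a ketene end. C9-C8 rises to a double bond, and C8 keeps its methyl group and its fluorine, while C9 keeps its methyl group. C4-C9 drops to a single bond. C8 is a stereocentre in the reactant and a doubly bonded carbon in the product.

The step is a ring opening: one molecule goes in and one molecule comes out. How high is the barrier to that opening?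

Energies are electronic, at B3LYP-D3(BJ)/def2-SVP; the barrier is counted from the minimum at the reactant end of the path; each number in a solvent rests on single points at the gas-phase geometries and is set against the gas phase; 0.5 kcal/mol or less counts as about the same.

The calculation finds a barrier of 34.9 kcal/mol in the gas phase.

With the conductor-like model, acetonitrile raises the barrier by 1.4 kcal/mol; toluene raises it by 0.8 kcal/mol.

With SMD, acetonitrile raises the barrier by 1.6 kcal/mol; toluene raises it by 1.1 kcal/mol.

The conductor-like model and SMD lie within 0.5 kcal/mol of each other in the barrier, for each solvent.

The charges are IAO charges.

The labelled atoms are the ring carbons of the reactant, C4, C7, C8 and C9, and the bonds that change at them are C7-C8, which breaks, C7-C4 and C9-C8, which rise to double bonds, and C4-C9, which drops to a single bond.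

Signs aside, the labelled atoms bear about as much charge at the transition state as at the reactant end of the path: within 0.10 e.

Of every 100 of the 8,461 steps computed alike whose labelled atoms bear about as much charge, signs aside, at the transition state, within 0.10 e, acetonitrile in the conductor-like model lowers the barrier in 54, leaves it about the same in 33 and raises it in 13: this step is one of the 13 with the higher barrier; in SMD acetonitrile raises this step's barrier.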